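What does exchanging the fluorine on the carbon beside the aldehyde carbonyl for a 2-furyl group do to the barrier of the ring-forming addition to the diene, and what do the two transition states look like?

The reaction as drawn is `CS/[CH:5]=[CH:9]/[CH:2]=[CH2:4].FC[CH:3]=[O:6]>>CS[C@@H:5]1[CH:9]=[CH:2][CH2:4][O:6][C@@H:3]1CF`. The diene `[CH2:4]=[CH:2]/[CH:9]=[CH:5]/SC` carries a methylthio group on C5 and ends in an unsubstituted methylene at C4. The aldehyde of the fluoro member is `[O:6]=[CH:3]CF` and that of the 2-furyl member is `[O:6]=[CH:3]Cc1ccco1`. In each, C3 is the carbonyl carbon and O6 its oxygen, and C3 bears one hydrogen and a methylene carbon. That methylene carbon holds the one change: fluorine in one member, the 2-furyl ring in the other. The change therefore sits next to C3, an atom that gains a bond. C5-C3 forms and C4-O6 forms, so a ring of six atoms closes. C3-O6 drops to a single bond, C5-C9 drops to a single bond, C2-C4 drops to a single bond, and C9-C2 rises to a double bond.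

The forecaster reasoned that fluorine would draw density out of the carbonyl and leave C3 more receptive to attack by C5. The forecaster thought that the furylmethyl group would be mildly donating at most and take up more room. The forecaster concluded that the fluoro member would have the lower barrier and that the gap would be clear.

The level is ωB97M-V/def2-TZVP//B3LYP-D3(BJ)/def2-SVP in the gas phase, the energies are given in electronic energy and a barrier is counted from the separated molecules, unless something else is named. The blind forecast that the fluoro member would have the lower barrier holds: the barrier in electronic energy above the separated molecules at ωB97M-V/def2-TZVP//B3LYP-D3(BJ)/def2-SVP in the gas phase for the 2-furyl member, 25.3 kcal/mol, is higher than that for the fluoro member, 24.1 kcal/mol. As for the size of the gap, the blind forecast of 2.0 kcal/mol for the gap by which the fluoro member would lie below the other, both barriers taken in electronic energy above the separated molecules at ωB97M-V/def2-TZVP//B3LYP-D3(BJ)/def2-SVP in the gas phase, came out 0.8 kcal/mol too large, which counts as a hit. In the calculation, the barrier in electronic energy above the separated molecules at ωB97M-V/def2-TZVP//B3LYP-D3(BJ)/def2-SVP in the gas phase of the fluoro member lies 1.2 kcal/mol below that of the 2-furyl member.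

Now the transition states. The transition state of each member is endo, with six reacting atoms in its ring. The charges are IAO charges and the bond orders are of Wiberg's kind, in the IAO basis, at B3LYP-D3(BJ)/def2-SVP. The bond to ask about now is C5-C3, the one that ends on C3, beside the changed group. At that carbon, the charge on C3 at the transition state of the 2-furyl member, 0.16 e, is more positive than that at the transition state of the fluoro member, 0.13 e. On the balance between the two new bonds, at the transition state of the fluoro member, C5-C3 and C4-O6 are about equally far along. The two members are about the same in the mean share of their change in bond order that the two forming bonds have made, the charge on C5, the charge on C4, the charge on O6 and the synchronicity, all at the transition state. Along the path as a whole, the transition state is central in both members.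

The step ends at `CS[C@@H]1C=CCO[C@@H]1CF` in the fluoro member and at `CS[C@@H]1C=CCO[C@@H]1Cc1ccco1` in the 2-furyl member. For these two ends of the path, the reaction energy in electronic energy between the separate, relaxed molecules of the two sides at ωB97M-V/def2-TZVP//B3LYP-D3(BJ)/def2-SVP in the gas phase for the 2-furyl member, -28.6 kcal/mol, and that for the fluoro member, -28.0 kcal/mol, are about the same.

Returning to the barriers, the barrier in electronic energy above the separated molecules at B3LYP-D3(BJ)/def2-SVP in the gas phase for the 2-furyl member, 19.9 kcal/mol, is higher than that for the fluoro member, 17.3 kcal/mol.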